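At the reactant end of the path stands the tetrazole `C[c:3]1[n:8][n:5][n:6](-c2cccc(C3CC3)c2)[n:9]1`, its ring still whole. That ring has five members, one carbon and four nitrogens. Going round it from the carbon, the atoms read C3, N8, N5, N6 and N9, and N9 is bonded back to C3. C3 carries a methyl group. N6 carries a phenyl ring, and that phenyl ring bears a cyclopropyl group at its meta position. The other three ring atoms, N8, N5 and N9, carry no substituent.

The whole change, as drawn, is `C[c:3]1[n:8][n:5][n:6](-c2cccc(C3CC3)c2)[n:9]1>>C[C:3]#[N+:9][N-:6]c1cccc(C2CC2)c1.[N:8]#[N:5]`. The step drawn here, read from left to right, is a loss of dinitrogen from a 2,5-disubstituted tetrazole to a nitrile imine.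

Reading the two sides against each other, two bonds break: C3-N8 and N6-N5. That cuts the ring in two places. N5 and N8, neighbours in the ring, leave it as a pair and appear on the right as `[N:8]#[N:5]`, where N5-N8 is drawn as a triple bond. The remaining atoms stay joined as `C[C:3]#[N+:9][N-:6]c1cccc(C2CC2)c1`. There C3-N9 is drawn as a triple bond, N9 bears a formal positive charge, N6 bears a formal negative charge, and the methyl group and the aryl ring stand at the two ends of the chain. The cyclopropyl group and the phenyl ring are drawn alike on both sides.

Two conventions apply from here on. What follows is electronic energy at B3LYP-D3(BJ)/def2-SVP in the gas phase wherever nothing else is named, with each barrier counted from the minimum at the reactant end of the path. Likewise, charges are IAO charges and bond orders are Wiberg bond orders in the IAO basis.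

The bonds to watch are the two that break, C3-N8 and N6-N5. Take them at a point on the climb. 24% into the stretch of the path in which the bonds change, the electronic energy at B3LYP-D3(BJ)/def2-SVP in the gas phase stands at 27.1 kcal/mol above the minimum at the reactant end of the path; C3-N8 is 1.40 Å long (bond order 1.15), N6-N5 is 1.80 Å long (0.75).

Do C3-N8 and N6-N5 change together, or one after the other? Along the path N6-N5 changes before C3-N8. N6-N5 reaches half of its change at 31% of the stretch of the path in which the bonds change, and C3-N8 reaches half of its change at 54% of that stretch.

Where does the transition state lie? The transition state lies at 59% of that stretch. The climb to it comes out as a 39.7 kcal/mol barrier in electronic energy above the minimum at the reactant end of the path at B3LYP-D3(BJ)/def2-SVP in the gas phase. Beside it stands a 47.2 kcal/mol barrier in electronic energy above the minimum at the reactant end of the path at ωB97M-V/def2-TZVP//B3LYP-D3(BJ)/def2-SVP in the gas phase.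

How far have the bond changes come at that transition state? Judged by how far the bond changes have come at the transition state, 68% on average (under 40% early, over 60% late), the transition state is late; the per cent of the stretch says where it lies on the way, which is another measure.

And what are C3-N8 and N6-N5 like at that same place on the path? 59% into the stretch of the path in which the bonds change, the electronic energy at B3LYP-D3(BJ)/def2-SVP in the gas phase stands at 39.7 kcal/mol above the minimum at the reactant end of the path; C3-N8 is 1.78 Å long (bond order 0.53), N6-N5 is 2.19 Å long (0.31).

Now look at C3-N8 and N6-N5 on the product side of the transition state, with N5 and N8 as the atoms that leave. 97% into the stretch of the path in which the bonds change, the electronic energy at B3LYP-D3(BJ)/def2-SVP in the gas phase stands at 27.6 kcal/mol above the minimum at the reactant end of the path; C3-N8 is 2.41 Å long (bond order 0.08), N6-N5 is 2.48 Å long (0.08). At 97% of that stretch the path is not yet at its end: the energy there lies 8.5 kcal/mol above the minimum at the product end of the path. For the step as a whole, the calculation gives a reaction energy in electronic energy between the minima at the two ends of the path at B3LYP-D3(BJ)/def2-SVP in the gas phase that comes to 19.1 kcal/mol.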